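Groups at the reacting atoms come first, as drawn in `C[C:3]#[N+:2][C-:7](c1ccncc1)[CH:6]=[CH2:9]>>C[C:3]1=[N:2][C:7](c2ccncc2)=[CH:6][CH2:9]1`: C3 carries a methyl group, and C7 carries both a pyridine ring, joined through the ring carbon opposite the pyridine nitrogen, and a vinyl group, with C6 as its inner carbon and C9 as its methylene end. The step drawn here, read from left to right, is a 1,5-electrocyclisation of a C-vinyl nitrile ylide. The reactant is an open chain with formal charges: plus on N2, minus on C7. C3 and N2 share a triple bond there. The product is neutral and holds a new five-membered ring with one nitrogen. Its ring atoms, in order, are C3, N2, C7, C6 and C9. The one new bond is C3-C9, which joins the methyl-bearing carbon to the methylene end, and no bond is gone. C6-C9 drops to a single bond. C7-C6 rises to a double bond. C3-N2 is drawn triple on the left and double on the right. On the product side, C3 has three neighbours: the methyl carbon, N2 and C9. C9, a methylene, is bonded to C3 and C6.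

A reaction energy is the difference between the reactant and the product, each at its lowest located minimum; the two levels differ in how the energy is computed, not in the structures: the geometries are those of B3LYP-D3(BJ)/def2-SVP; electronic energies in the gas phase are used throughout. From B3LYP-D3(BJ)/def2-SVP to ωB97M-V/def2-TZVP this step's reaction energy goes from -42.1 kcal/mol to -51.5 kcal/mol: a shift of -9.4 kcal/mol. Over 99 counted steps of this class, the median shift is -8.9 kcal/mol and eight of ten fall between -9.8 kcal/mol and -7.5 kcal/mol; among those counted, this step lies inside that span. For a further step of this class, the estimate of the reaction energy at ωB97M-V/def2-TZVP is the value at B3LYP-D3(BJ)/def2-SVP less 8.9 kcal/mol, give or take 1.4 kcal/mol, as far as that span reaches from the median; the margin is on the shift between the two levels alone, not on how accurate either level is. On this step: -42.1 kcal/mol less 8.9 kcal/mol gives -51.0 kcal/mol, where ωB97M-V/def2-TZVP gives -51.5 kcal/mol, 0.5 kcal/mol away, inside the margin.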